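How close can a forecast made from the bare structures come to the barrier and the transition state of this step?

Start with what the forecaster could see, and what not. The forecaster saw the structures, the bonds that change, the level and the medium. It saw no number of the calculation. The step as drawn runs `CS[c:6]1o[cH:2][cH:9][cH:3]1.FC(F)C[CH:8]=[O:7]>>CS[C@@:6]12O[C@@H:2]([CH:9]=[CH:3]1)[C@H:8](CC(F)F)[O:7]2`. The step drawn here, read from left to right, is a hetero-Diels-Alder reaction of a diene with a heterodienophile. Partner A is `CS[c:6]1[cH:3][cH:9][cH:2]o1`, which bears C2, C3, C6 and C9, and partner B is `[O:7]=[CH:8]CC(F)F`, which bears O7 and C8.

Read the drawing slowly. Partner A is a ring of five atoms, with its oxygen between C2 and C6 and a methylthio group on C6. C3 and C9 complete that ring. Partner B is an aldehyde: C8 carries the doubly bonded O7 and a difluoroethyl group. Two bonds form, C2-C8 and C6-O7. C8-O7 drops to a single bond, C2-C9 and C3-C6 each drop to a single bond, and C9-C3 rises to a double bond. The ring oxygen stays bonded to C2 and C6 and becomes a bridge in the product. The path is the exo one, and the reacting atoms form a ring of six atoms at the transition state.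

What would one make of that with no computer at hand? The forecaster reasoned that the furan ring would be a reluctant diene. It reasoned that the aldehyde would be a weak dienophile. The methylthio group would raise the frontier orbital of the ring and would enrich the remote carbon C2. The difluoroethyl group should make C8 a better electrophile. The forecaster pictured C2 attacking C8, and it pictured O7 closing onto C6 at a later moment. From that picture one would expect C2-C8 to be the more advanced bond and C6-O7 the more stretched one. The forecaster guessed a barrier from these effects, and it guessed a distance for each forming bond. The forecaster reasoned that the reaction would release little energy at best, and it concluded that the transition state should be central.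

Now to the optimised transition state, which has a single imaginary frequency of 326i cm-1. The carbon-carbon contact comes in with a C2-C8 distance of 1.78 Å at the transition state. The forecast of 2.02 Å for C2-C8 proved 0.24 Å too long. Across the carbon-oxygen gap lies a C6-O7 distance of 2.15 Å. The forecast of 2.50 Å for C6-O7 proved 0.35 Å too long. The path ends with a C2-C8 distance of 1.57 Å at the product end of the path and a C6-O7 distance of 1.46 Å.

Bond orders are Wiberg bond orders in the IAO basis and charges are IAO charges, at B3LYP-D3(BJ)/def2-SVP. How far have the two bonds come at the saddle point? The calculation has C2-C8 with a bond order of 0.66 at the transition state and C6-O7 with a bond order of 0.28. Measured from start to finish of the path, C2-C8 has made 71% of its change in bond order, and C6-O7 has made 32% of its change in bond order. On average the two forming bonds stand at 51% of their change in bond order. The pair carries a synchronicity of 0.62 at the transition state. On where the saddle point lies along the path, the blind forecast that the transition state would be central holds: the saddle point is central. The rest of the reacting ring has C9-C3 with a bond order of 1.65 at the transition state, C2-C9 with a bond order of 1.15 and C3-C6 with a bond order of 1.20. The carbonyl stands with C8-O7 with a bond order of 1.30. The path has a single stage.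

Now the energy of getting there. Unless something else is named, an energy here is an electronic energy at ωB97M-V/def2-TZVP on geometries from B3LYP-D3(BJ)/def2-SVP in the gas phase and a barrier is counted from the separated molecules. Bending each partner into its shape at the saddle point has a price, and the electronic distortion energy of partner A at B3LYP-D3(BJ)/def2-SVP in the gas phase, 28.7 kcal/mol, is larger than that of partner B, 24.1 kcal/mol. Once bent, the two meet with an electronic interaction energy of -36.7 kcal/mol between the two distorted partners at the transition state at B3LYP-D3(BJ)/def2-SVP in the gas phase. The 28.7 kcal/mol of electronic energy to distort partner A, the 24.1 kcal/mol of electronic energy to distort partner B and the electronic interaction energy of -36.7 kcal/mol between them add up to the barrier of 16.1 kcal/mol in electronic energy above the separated molecules at B3LYP-D3(BJ)/def2-SVP in the gas phase. Across the whole step stands a reaction energy that comes to -2.1 kcal/mol between the separate, relaxed molecules of the two sides, in electronic energy at ωB97M-V/def2-TZVP//B3LYP-D3(BJ)/def2-SVP in the gas phase. In the calculation the step needs a barrier of 18.7 kcal/mol above the separated molecules, in electronic energy at ωB97M-V/def2-TZVP//B3LYP-D3(BJ)/def2-SVP in the gas phase. The blind forecast of 24.0 kcal/mol for the barrier in electronic energy above the separated molecules at ωB97M-V/def2-TZVP//B3LYP-D3(BJ)/def2-SVP in the gas phase proved 5.3 kcal/mol too high.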